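`C[N:7]1[O:9][CH2:8][C:2](C)(N)[NH:1]1`

Two bonds have to go: C2-C8 breaks and N7-N1 breaks. I start from `C[N:7]1[O:9][CH2:8][C:2](C)(N)[NH:1]1`. It is a five-membered ring. Going round it I meet N7, O9, C8, C2 and N1, and then I am back at N7. N7 carries a methyl group. C2 carries a methyl group and an amino group. N1 carries one hydrogen.

I cut the ring at those two places and see what falls out. One fragment keeps N7, O9 and C8 in a row: `C/[N:7]=[O+:9]/[CH2-:8]`. As drawn, O9 holds the positive charge and the methylene end C8 the negative one. The other fragment keeps C2 and N1 with the methyl group and the former amino nitrogen: `C[C:2](=[NH2+])[NH-:1]`. As drawn, N1 holds the negative charge and the other nitrogen the positive one. So one ring opens into two separate pieces, each drawn with separated charges. Nothing new is made between them. The whole step is `C[N:7]1[O:9][CH2:8][C:2](C)(N)[NH:1]1>>C/[N:7]=[O+:9]/[CH2-:8].C[C:2](=[NH2+])[NH-:1]`.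

The saddle point and the minima on both sides of it were optimised at B3LYP-D3(BJ)/def2-SVP in the gas phase. Every other level is a single point on those geometries. I commit to that frame before I ask anything about energy.

Now my questions. How high is the saddle point above the ring? How does that number differ when another level evaluates the same structures? What does the reaction energy come to at each level?

One convention before any number: what follows is electronic energy at B3LYP-D3(BJ)/def2-SVP in the gas phase wherever nothing else is named, with each barrier counted from the minimum at the reactant end of the path.

I take the shifts before the barriers. I begin with the level that shares the basis set of the geometry's own level. Set against B3LYP-D3(BJ)/def2-SVP, B3LYP/def2-SVP//B3LYP-D3(BJ)/def2-SVP moves the barrier, counted from the minimum at the reactant end of the path, by 0.4 kcal/mol, which counts as about the same, both in electronic energy in the gas phase. Two levels with the other basis set remain. Set against B3LYP-D3(BJ)/def2-SVP, M06-2X/def2-TZVP//B3LYP-D3(BJ)/def2-SVP raises the barrier, counted from the minimum at the reactant end of the path, by 9.9 kcal/mol, both in electronic energy in the gas phase. Then the remaining level. Set against B3LYP-D3(BJ)/def2-SVP, ωB97M-V/def2-TZVP//B3LYP-D3(BJ)/def2-SVP raises the barrier, counted from the minimum at the reactant end of the path, by 10.9 kcal/mol, both in electronic energy in the gas phase.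

Now the barriers themselves, in the same order of levels. For the opening of this ring, the barrier in electronic energy above the minimum at the reactant end of the path in the gas phase, always with the saddle point and the minima on both sides as optimised at B3LYP-D3(BJ)/def2-SVP, comes to 52.8 kcal/mol at B3LYP-D3(BJ)/def2-SVP, 53.1 kcal/mol at B3LYP/def2-SVP, 62.7 kcal/mol at M06-2X/def2-TZVP and 63.7 kcal/mol at ωB97M-V/def2-TZVP.

The reaction energies get their own turn, again level by level. For the geometry's own level the calculation gives a 35.0 kcal/mol reaction energy in electronic energy between the minima at the two ends of the path at B3LYP-D3(BJ)/def2-SVP in the gas phase. The next level has a 32.8 kcal/mol reaction energy in electronic energy between the minima at the two ends of the path at B3LYP/def2-SVP//B3LYP-D3(BJ)/def2-SVP in the gas phase. The third level yields a 44.8 kcal/mol reaction energy in electronic energy between the minima at the two ends of the path at M06-2X/def2-TZVP//B3LYP-D3(BJ)/def2-SVP in the gas phase. For the fourth level I note a 46.1 kcal/mol reaction energy in electronic energy between the minima at the two ends of the path at ωB97M-V/def2-TZVP//B3LYP-D3(BJ)/def2-SVP in the gas phase.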